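`C[S@@:2](=[O:8])[S:5][CH:6](C1CC1)C1CC1`

I start with the drawing. C6 carries two cyclopropyl rings and one hydrogen, H6. C6 is bonded to S5. S5 is bonded to S2, and S2 bears a methyl group and the oxygen O8. The reaction as drawn is `C[S@@:2](=[O:8])[S:5][CH:6](C1CC1)C1CC1>>C[S:2][OH:8].C1CC1[C:6](C1CC1)=[S:5]`. I read off the changes. H6-O8 forms. H6-C6 breaks. S5-S2 breaks. C6-S5 rises to a double bond, and S2-O8 drops to a single bond. At the transition state the reacting atoms form a ring of five atoms.

The step drawn here, read from left to right, is a syn elimination of a thiosulfinate over five centres, giving a thiocarbonyl compound and a sulfenic acid.

What should the climb cost? The forecaster pictured a pericyclic-type hydrogen shift with no charges built up. The forecaster reasoned that the bent ring bonds of the cyclopropyl groups would conjugate with the developing pi bond at C6. The forecaster expected the weak sulfur-sulfur bond to cost little to cleave. The forecaster concluded that these features should lower the barrier. For the far end of the step, the forecaster reasoned that the new carbon-sulfur pi bond would be weak. It expected the two cyclopropyl rings to stabilize the thiocarbonyl product. The forecaster expected an uphill step in electronic energy.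

Now I need a number. Energies are given in electronic energy at ωB97M-V/def2-TZVP//B3LYP-D3(BJ)/def2-SVP in the gas phase and a barrier is counted from the reactant at its lowest located minimum, unless something else is named. How high is the saddle point? The calculation gives a 27.3 kcal/mol barrier above the reactant at its lowest located minimum, in electronic energy at ωB97M-V/def2-TZVP//B3LYP-D3(BJ)/def2-SVP in the gas phase. The blind forecast of 24.0 kcal/mol for the barrier in electronic energy above the reactant at its lowest located minimum at ωB97M-V/def2-TZVP//B3LYP-D3(BJ)/def2-SVP in the gas phase came out 3.3 kcal/mol too low.

I fix that bare value and walk through the other kinds of energy. The next rung is a 23.7 kcal/mol barrier above the reactant at its lowest located minimum, in electronic energy with zero-point energy at ωB97M-V/def2-TZVP//B3LYP-D3(BJ)/def2-SVP in the gas phase. The enthalpy of activation is the difference in enthalpy between the transition state and the reactant. For this step I get a 23.5 kcal/mol barrier above the reactant at its lowest located minimum, in enthalpy at ωB97M-V/def2-TZVP//B3LYP-D3(BJ)/def2-SVP in the gas phase. Then comes a 24.2 kcal/mol barrier above the reactant at its lowest located minimum, in free energy (harmonic, 1 atm) at ωB97M-V/def2-TZVP//B3LYP-D3(BJ)/def2-SVP in the gas phase. With the treatment of the low modes changed, I have a 24.0 kcal/mol barrier above the reactant at its lowest located minimum, in free energy (low modes after Grimme, 1 atm) at ωB97M-V/def2-TZVP//B3LYP-D3(BJ)/def2-SVP in the gas phase. The standard state is the final switch. I note a 24.2 kcal/mol barrier above the reactant at its lowest located minimum, in free energy (harmonic, 1 M) at ωB97M-V/def2-TZVP//B3LYP-D3(BJ)/def2-SVP in the gas phase, and beside it a 24.0 kcal/mol barrier above the reactant at its lowest located minimum, in free energy (low modes after Grimme, 1 M) at ωB97M-V/def2-TZVP//B3LYP-D3(BJ)/def2-SVP in the gas phase.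

Next I keep the structures and change the method. With the saddle point and the minima on both sides kept as optimised at B3LYP-D3(BJ)/def2-SVP, the barrier in electronic energy above the reactant at its lowest located minimum in the gas phase comes to 13.3 kcal/mol at B3LYP-D3(BJ)/def2-SVP, 18.0 kcal/mol at B3LYP/6-31G(d), 19.7 kcal/mol at M06-2X/6-31G(d) and 27.3 kcal/mol at ωB97M-V/def2-TZVP. Set against B3LYP-D3(BJ)/def2-SVP, B3LYP/6-31G(d)//B3LYP-D3(BJ)/def2-SVP raises the barrier, counted from the reactant at its lowest located minimum, by 4.7 kcal/mol; both barriers are in electronic energy in the gas phase. Set against B3LYP-D3(BJ)/def2-SVP, M06-2X/6-31G(d)//B3LYP-D3(BJ)/def2-SVP raises the barrier, counted from the reactant at its lowest located minimum, by 6.4 kcal/mol; both barriers are in electronic energy in the gas phase.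

I take the continuum media at the end. The barrier, counted from the reactant at its lowest located minimum, rises by 2.4 kcal/mol on the way from the gas phase into a conductor-like polarizable continuum model of acetonitrile, at B3LYP-D3(BJ)/def2-SVP, in electronic energy, and the barrier, counted from the reactant at its lowest located minimum, rises by 1.9 kcal/mol on the way from the gas phase into the SMD (solvation model based on density) continuum model of acetonitrile, at B3LYP-D3(BJ)/def2-SVP, in electronic energy. The barrier, counted from the reactant at its lowest located minimum, rises by 1.3 kcal/mol on the way from the gas phase into a conductor-like polarizable continuum model of toluene, at B3LYP-D3(BJ)/def2-SVP, in electronic energy, and the barrier, counted from the reactant at its lowest located minimum, moves by 0.8 kcal/mol on the way from the gas phase into the SMD (solvation model based on density) continuum model of toluene, at B3LYP-D3(BJ)/def2-SVP, in electronic energy: the two values count as about the same.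

Where does the step lead? The path has a reaction energy that comes to 3.5 kcal/mol between the minima at the two ends of the path, in electronic energy at ωB97M-V/def2-TZVP//B3LYP-D3(BJ)/def2-SVP in the gas phase. I also note a reaction energy that comes to -5.7 kcal/mol between the minima at the two ends of the path, in electronic energy at B3LYP-D3(BJ)/def2-SVP in the gas phase. The products give a reaction energy that comes to 11.0 kcal/mol between the separate, relaxed molecules of the two sides, in electronic energy at ωB97M-V/def2-TZVP//B3LYP-D3(BJ)/def2-SVP in the gas phase. The blind forecast of 7.0 kcal/mol for the reaction energy in electronic energy between the separate, relaxed molecules of the two sides at ωB97M-V/def2-TZVP//B3LYP-D3(BJ)/def2-SVP in the gas phase came out 4.0 kcal/mol too low.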